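Two bonds have to be made in `CC(C)(C)OC(=O)[CH:6]=[N+:2]=[N-:5].Cl[C:9]#[CH:4]>>CC(C)(C)OC(=O)[C@H:6]1[N:2]=[N:5][C:9](Cl)=[CH:4]1`, C6-C4 and N5-C9, and none has to be broken outright. C6-N2 drops to a single bond, and C4-C9 drops to a double bond. The left-hand molecule offers a chain of three atoms, C6, N2 and N5. C6 bears the ester group and one hydrogen, N2 carries the formal positive charge, and N5, at the open end of the chain, carries the formal negative charge. The partner offers two carbons joined by a triple bond: C9 bears the chlorine and C4 bears the hydrogen. Which end of the chain goes to which carbon? In the drawn product C6 is joined to C4, the carbon with the hydrogen, and N5 is joined to C9, the carbon with the chlorine. The two ends of the chain meet the two carbons, so a ring of five members closes, running C6, N2, N5, C9, C4. On the left C6 has a double bond to N2; in the product it has four single bonds, to the ester carbon, the hydrogen, N2 and C4, and it is a stereocentre drawn as one hand. N2 and N5 are joined by a double bond on both sides of the arrow, and their formal charges are gone in the product. C9 keeps its chlorine and C4 keeps its hydrogen, and the two carbons end as the ring's second double bond. Both new bonds form in the same step, which has one saddle point. There the reacting atoms form a ring of five atoms, and the ester's carbonyl group is s-trans to the C6-N2 double bond.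

Each number in a solvent rests on single points at the gas-phase geometries, in electronic energy at B3LYP-D3(BJ)/def2-SVP, and is set against the gas phase; the barrier is counted from the complex of the two partners; up to 0.5 kcal/mol counts as about the same. For this saddle point the calculation finds a barrier of 21.2 kcal/mol in the gas phase. In the conductor-like model acetonitrile raises the barrier by 0.6 kcal/mol and toluene raises it by 0.3 kcal/mol: the second counts as about the same as in the gas phase. In SMD acetonitrile lowers the barrier by 0.2 kcal/mol and toluene lowers it by 0.3 kcal/mol: both count as about the same as in the gas phase. The two continuum models part most for acetonitrile: SMD gives a barrier 0.8 kcal/mol lower than the conductor-like model. The charges are IAO charges. The labelled atoms are C6 with its ester group, N2 and N5 of the three-atom chain, C9 with its chlorine and C4 with its hydrogen; at them C6-C4 and N5-C9 form, C6-N2 drops to a single bond and C4-C9 drops to a double bond. The labelled atoms bear 0.19 e less charge, whatever its sign, at the transition state than at the reactant end of the path. In every 100 steps computed alike whose labelled atoms bear over 0.10 e less charge, signs aside, at the transition state, acetonitrile in the conductor-like model lowers the barrier in 31, raises it in 33 and leaves it about the same in 36: this step belongs to the 33 with the higher barrier; in SMD acetonitrile leaves this step's barrier about the same.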